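`C=CC[N+:7](=[CH2:1])[O-:8].C[C:6]#[CH:9]`

Five atoms carry all the change in this step: C1, N7 and O8 of `C=CC[N+:7](=[CH2:1])[O-:8]`, and C6 and C9 of `C[C:6]#[CH:9]`. At the saddle point these reacting atoms form a ring of five atoms. What has to happen can be read from the drawn structures. C1-C9 forms and O8-C6 forms, two new bonds that tie the methylene carbon to the unsubstituted end of the alkyne and the oxygen to the carbon that bears the methyl group. C1-N7 drops to a single bond. C9-C6, drawn triple in the alkyne, is drawn double in `C=CC[N:7]1[CH2:1][CH:9]=[C:6](C)[O:8]1`. The formal charges on nitrogen and oxygen are gone in the product, and the allyl group on N7 takes no part.

That settles which bonds change. It says nothing yet about the height of the saddle point, and a sceptic asks at once what a height means: which energy, which medium, counted from where? The convention comes before any value: unless something else is named, an energy here is an electronic energy at B3LYP-D3(BJ)/def2-SVP in the gas phase, and a barrier is counted from the separated molecules. The saddle point and the minima on both sides were optimised at B3LYP-D3(BJ)/def2-SVP, and every other level named below is a single point on those structures.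

How high is the saddle point at the level that located it? The optimised structures yield a barrier in electronic energy above the separated molecules at B3LYP-D3(BJ)/def2-SVP in the gas phase that comes to 7.7 kcal/mol. What lies on the product side? Closing the two bonds leads to a reaction energy in electronic energy between the separate, relaxed molecules of the two sides at B3LYP-D3(BJ)/def2-SVP in the gas phase that comes to -51.6 kcal/mol.

A barrier belongs to its level. What does a second level make of the same structures? The single points show a barrier in electronic energy above the separated molecules at M06-2X/6-31G(d)//B3LYP-D3(BJ)/def2-SVP in the gas phase that comes to 9.1 kcal/mol. As for the difference, set against B3LYP-D3(BJ)/def2-SVP, M06-2X/6-31G(d)//B3LYP-D3(BJ)/def2-SVP raises the barrier, counted from the separated molecules, by 1.4 kcal/mol, both in electronic energy in the gas phase. The product side then comes out with a reaction energy in electronic energy between the separate, relaxed molecules of the two sides at M06-2X/6-31G(d)//B3LYP-D3(BJ)/def2-SVP in the gas phase that comes to -58.5 kcal/mol.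

And the third level? Here the computed answer is a barrier in electronic energy above the separated molecules at ωB97X-D/def2-SVP//B3LYP-D3(BJ)/def2-SVP in the gas phase that comes to 10.3 kcal/mol, alongside a reaction energy in electronic energy between the separate, relaxed molecules of the two sides at ωB97X-D/def2-SVP//B3LYP-D3(BJ)/def2-SVP in the gas phase that comes to -56.9 kcal/mol. How does that stand against the geometry's own level? Set against B3LYP-D3(BJ)/def2-SVP, ωB97X-D/def2-SVP//B3LYP-D3(BJ)/def2-SVP raises the barrier, counted from the separated molecules, by 2.5 kcal/mol, both in electronic energy in the gas phase. Outside that comparison, ωB97M-V/def2-TZVP, which benchmarks usually find more accurate, gives this step a barrier of 12.3 kcal/mol and a reaction energy of -52.6 kcal/mol on the same geometries.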